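Notes for later, starting at the reactant end of the path, with every bond as drawn in the reactant. The whole step as drawn: `CC[C-:7]([N+:4]#[C:10]C)[CH:2]=[C:5](C)[CH3:8]>>CC[C:7](/[N:4]=[CH:10]/C)=[CH:2]/[C:5](C)=[CH2:8]`. As drawn, from left to right, this step is a [1,6] shift of hydrogen from a methyl group, cis to the dipole on the far carbon of the vinyl group, to the nitrile carbon of a C-vinyl nitrile ylide, giving a 2-azatriene.

Read the reactant atom by atom. C7 carries the ethyl group and the formal negative charge, and it is bonded to N4 and to C2. N4 carries the formal positive charge and is triple-bonded to C10, which holds a methyl group. C2 is a vinyl carbon with one hydrogen and a double bond to C5. C5 holds two methyl groups, and one of them is C8, the carbon that holds H8.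

Now the product side. C10 holds the former H8, C8 has become a methylene end, and the chain from C7 through C2 and C5 to C8 carries two double bonds. N4 stays bonded to C7 and to C10 on both sides of the arrow, and C7 keeps its ethyl group. Neither N4 nor C7 carries a formal charge in the product. The methyl group on C10 and the second methyl group on C5 stay attached throughout. Hydrogen H8 is the only atom that changes partners: H8-C8 breaks and H8-C10 forms. In the drawing C8-C5 rises to a double bond, C5-C2 drops to a single bond, C2-C7 rises to a double bond and N4-C10 drops from a triple to a double bond.

Two conventions for everything below. What follows is electronic energy at B3LYP-D3(BJ)/def2-SVP in the gas phase, with each barrier counted from the minimum at the reactant end of the path, wherever nothing else is named. Bond orders are Wiberg bond orders in the IAO basis and charges are IAO charges.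

Start with H8 and its two partners, C8 and C10. Once 25% of the stretch of the path in which the bonds change lies behind, the electronic energy at B3LYP-D3(BJ)/def2-SVP in the gas phase has come to 5.7 kcal/mol above the minimum at the reactant end of the path; H8-C10 measures 1.92 Å (bond order 0.09), H8-C8 measures 1.12 Å (0.86).

Where does the transition state lie? The transition state is reached at 61% of the stretch of the path in which the bonds change. And what do H8-C8 and H8-C10 look like at that point? Once 61% of the stretch of the path in which the bonds change lies behind, the electronic energy at B3LYP-D3(BJ)/def2-SVP in the gas phase has come to 11.1 kcal/mol above the minimum at the reactant end of the path; H8-C10 measures 1.42 Å (bond order 0.40), H8-C8 measures 1.31 Å (0.52).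

How high is the climb? The calculation gives a barrier of 11.1 kcal/mol in electronic energy above the minimum at the reactant end of the path at B3LYP-D3(BJ)/def2-SVP in the gas phase. Next to it stands a barrier of 14.4 kcal/mol in electronic energy above the minimum at the reactant end of the path at ωB97M-V/def2-TZVP//B3LYP-D3(BJ)/def2-SVP in the gas phase.

How far have the bond changes come at the transition state? Judged by how far the bond changes have come at the transition state, 44% on average (under 40% early, over 60% late), the transition state is central; the per cent of the stretch says where it lies on the way, which is another measure. Along the path the bonds change in one stage.

Now H8 again, with C8 and C10 as its partners. Once 100% of the stretch of the path in which the bonds change lies behind, the electronic energy at B3LYP-D3(BJ)/def2-SVP in the gas phase has come to 4.3 kcal/mol below the minimum at the reactant end of the path; H8-C10 measures 1.10 Å (bond order 0.87), H8-C8 measures 2.03 Å (0.04).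

The path goes on beyond the point at 100% of that stretch: the energy there is still 14.6 kcal/mol above the minimum at the product end of the path. The step comes out with a -18.9 kcal/mol reaction energy in electronic energy between the minima at the two ends of the path at B3LYP-D3(BJ)/def2-SVP in the gas phase.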